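Two new bonds have to be made in `CC[C:6]#[N+:2][O-:3].COC[C:1]#[CH:5]>>CC[c:6]1[n:2][o:3][cH:5][c:1]1COC`: C6-C1 and O3-C5. As drawn, from left to right, this step is a 1,3-dipolar cycloaddition of a nitrile oxide to an alkyne. The nitrile oxide, `CC[C:6]#[N+:2][O-:3]`, is a chain of three heavy atoms: C6 is triple-bonded to N2, which carries a formal positive charge, and O3, singly bonded to N2, carries a formal negative charge. An ethyl group stands on C6. The alkyne, `[CH:5]#[C:1]COC`, is terminal: C5 bears a hydrogen, and its triple-bond partner C1 bears a methoxymethyl group, a methylene linked through an ether oxygen to a methyl. The product, `CC[c:6]1[n:2][o:3][cH:5][c:1]1COC`, is an isoxazole, a five-membered ring with no formal charges. The new O3-C5 bond joins the oxygen end of the chain to the hydrogen-bearing alkyne carbon. The new C6-C1 bond joins the ethyl-bearing carbon to the alkyne carbon with the methoxymethyl group, and these two groups stand on adjacent ring atoms. No bond between two atoms on the left side is gone on the right. C6-N2 and C1-C5, triple on the left, are ring bonds on the right, each a double bond in the Kekulé form. By reaction energy is meant the difference between the separate, relaxed molecules of the two sides; all energies are electronic energies in the gas phase; the geometries come from B3LYP-D3(BJ)/def2-SVP and stay the same at both levels. From B3LYP-D3(BJ)/def2-SVP to ωB97M-V/def2-TZVP this step's reaction energy goes from -83.1 kcal/mol to -84.5 kcal/mol: a shift of -1.4 kcal/mol. Within the class, over 231 counted steps, the shift has its median at -3.5 kcal/mol; -4.5 kcal/mol to -2.6 kcal/mol holds eight of ten; among those counted, this step lies over that span. For a further step in this class, the class's rule gives its reaction energy at ωB97M-V/def2-TZVP as the one at B3LYP-D3(BJ)/def2-SVP less 3.5 kcal/mol, usually to within 1.0 kcal/mol, as far as that span reaches from the median; what the margin covers is the shift's spread among the counted steps, not the error of either level. For this step the rule yields -83.1 kcal/mol less 3.5 kcal/mol, that is -86.6 kcal/mol, where ωB97M-V/def2-TZVP gives -84.5 kcal/mol; 2.1 kcal/mol apart, outside the margin.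

How often such an estimate holds was counted on some computed cases of the class; for further cases it may hold less often.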